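`C[C:7]1(C)[O:9][CH:2]=[C:3]1C(=O)C(F)(F)F>>C[C:7](C)=[C:3](C(=O)C(F)(F)F)[CH:2]=[O:9]`

`C[C:7]1(C)[O:9][CH:2]=[C:3]1c1ccc([N+](=O)[O-])cc1>>C[C:7](C)=[C:3](c1ccc([N+](=O)[O-])cc1)[CH:2]=[O:9]`

The two reactions drawn here belong to one class: read from left to right, each is a four-electron ring opening of a 2H-oxete.

What stays the same in the trifluoroacetyl member and the 4-nitrophenyl member is the core of the starting molecule: a four-membered ring of three carbons and one oxygen. Walk round it from the oxygen. O9 is bonded to C2, which carries a hydrogen. C2 is double bonded to C3. C3 is single bonded to C7, and C7 carries two methyl groups and closes the ring back to O9.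

The reaction is the same in both: O9-C7 breaks and the ring opens. No bond forms between atoms that were not already bonded. C2-C3 drops to a single bond, C3-C7 rises to a double bond, and O9-C2 rises to a double bond.

The one group that changes sits directly on C3, an atom at the reacting core. In the trifluoroacetyl member, C3 bears a ketone carbonyl carbon, and that carbon carries a trifluoromethyl group. In the 4-nitrophenyl member, C3 bears a benzene ring, with a nitro group on the ring carbon opposite the point of attachment.

Each product is an open-chain aldehyde, with C2 as the aldehyde carbon and O9 as its oxygen. C3 holds that aldehyde carbon and the varied group, and its double bond runs to C7, which keeps both methyl groups.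

The kind of energy and the medium stay the same throughout: electronic energy, in the gas phase; no structure is optimised anew for either level: the geometries are those of B3LYP-D3(BJ)/def2-SVP; both members' barriers are counted from the reactant at its lowest located minimum; two barriers that lie 1.0 kcal/mol or less apart count as too close to call.

The trifluoroacetyl member comes to a barrier of 24.8 kcal/mol at M06-2X/def2-TZVP, the 4-nitrophenyl member to one of 29.9 kcal/mol: the trifluoroacetyl member has the lower barrier, by 5.1 kcal/mol.

The barriers at ωB97M-V/def2-TZVP are 22.4 kcal/mol for the trifluoroacetyl member and 27.6 kcal/mol for the 4-nitrophenyl member, a gap of 5.2 kcal/mol with the trifluoroacetyl member as the lower.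

From M06-2X/def2-TZVP to ωB97M-V/def2-TZVP the trifluoroacetyl member's barrier moves by -2.4 kcal/mol and the 4-nitrophenyl member's by -2.3 kcal/mol; the 4-nitrophenyl member's barrier less the trifluoroacetyl member's makes a gap of +5.1 kcal/mol before the change and of +5.2 kcal/mol after, a move of 0.1 kcal/mol.

Among 367 counted pairs that 263 reactions of the class form, a single barrier moves by a median of 2.6 kcal/mol, the gap of a pair by a median of 0.2 kcal/mol, signs left aside; eight of ten gaps stay within 0.4 kcal/mol; among the 295 pairs with a called gap at M06-2X/def2-TZVP the order is the same at ωB97M-V/def2-TZVP for 287, the other way round for none and too close to call for 8; this pair is among those counted.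

When a further pair of the class is taken up, what the gap is at M06-2X/def2-TZVP serves as the estimate at ωB97M-V/def2-TZVP, and eight of ten stay within 0.4 kcal/mol of that; against a gap's 0.2 kcal/mol, a barrier's own median move is 2.6 kcal/mol: twice as much or more; none of these numbers says how accurate either level is.

Here the gap moves by 0.1 kcal/mol, which is within the allowance of 0.4 kcal/mol; the order of the two holds, with the trifluoroacetyl member the lower at M06-2X/def2-TZVP as at ωB97M-V/def2-TZVP.

How often such an estimate holds was counted on some computed cases of the class; for further cases it may hold less often.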